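What could be known before any number existed? The forecaster had the drawn structures, and it had neither an energy nor a length from the calculation. It saw the reaction as drawn: `[C@H]1(CO[C@]2(CC[C@@H]1O)[C@H](O)[C@H]([C@@H](C[C@@H]2N)[N:8](C[C@H](CCCCN)N)CCC[CH2:5][Br:1])O)O>>N[C@H]1C[C@@H]([N+:8]2(C[C@@H](N)CCCCN)[CH2:5]CCC2)[C@H](O)[C@@H](O)[C@]21OC[C@@H](O)[C@@H](O)CC2.[Br-:1]`. In kind, the step is a cyclisation in which an amine expels bromide from its own chain.

What can anyone read off this drawing? In the reactant, N8 carries three carbon substituents, and one of them is a chain of four carbons that ends at C5, which bears Br1. The two bonds that change are these: N8-C5 forms and C5-Br1 breaks. The new ring in the product has five members, its nitrogen has a formal positive charge, and bromide stands apart with a negative charge. What has to be known next? Three things: how high the barrier stands, how long N8-C5 is at the transition state, and how long C5-Br1 is there.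

The forecaster reasoned that separating a cation from an anion in the gas phase should be costly. It reasoned that the transition state should be late, with the carbon-bromine bond substantially stretched. The forecaster argued that an unhindered primary carbon, a good leaving group and a strong amine nucleophile should lower the cost. It thought that nearby hydroxyl and amino groups could ease the departure of bromide through weak contacts, and that the reactant might enjoy such contacts too. The forecaster expected the forming bond to be advanced at the saddle point and clearly longer than in the product. It guessed one value for the barrier and one length for each changing bond.

Now the test of each item. Energies and geometries are those of the neural network potential OrbMol v2. Numbers mean gas-phase electronic energy, counted from the path's first minimum.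

What is the barrier? For this ring closure the calculation arrives at a barrier of 21.9 kcal/mol. The blind forecast of 23.0 kcal/mol for the barrier came out 1.1 kcal/mol too high. The path began from one initial conformer.

What separates the two sides in energy? The step comes with a reaction energy of -8.9 kcal/mol from the first minimum to the last, the products lying together as an ion pair.

How much bonding do the two changing bonds have at the transition state? Wiberg bond orders were taken from GFN2-xTB. The optimised saddle point has a C5-Br1 bond order of 0.56 at the transition state and an N8-C5 bond order of 0.32. By these bond orders, the transition state lies earlier than the late one that the forecaster expected.

Which distances go with those bond orders? For the breaking bond, the reactant has C5-Br1 at 1.95 Å in the path's first minimum, and the saddle point has C5-Br1 of length 2.48 Å at the saddle point. The forecast of 2.55 Å for C5-Br1 ended up 0.07 Å too long.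

The forming bond needs the same two numbers. The product has N8-C5 at 1.53 Å at the product end of the path, and the saddle point has N8-C5 at 2.06 Å at the transition state. The forecast of 2.05 Å for N8-C5 ended up 0.01 Å too short. The potential was fitted to ωB97M-V with def2-TZVPD.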